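`C[C:3]1=[C:1](c2ccc(C#N)cc2)[CH2:4][O:5][S@:8](=O)[CH2:2]1`

The two bonds that have to break are C2-S8 and C4-O5, in the reaction `C[C:3]1=[C:1](c2ccc(C#N)cc2)[CH2:4][O:5][S@:8](=O)[CH2:2]1>>C[C:3]([C:1](c1ccc(C#N)cc1)=[CH2:4])=[CH2:2].O=[S:8]=[O:5]`. The step drawn here, read from left to right, is a retro-hetero-Diels-Alder loss of sulfur dioxide from a sultine to a diene.

The reactant `C[C:3]1=[C:1](c2ccc(C#N)cc2)[CH2:4][O:5][S@:8](=O)[CH2:2]1` is a single neutral molecule, and its ring runs from C3 through C1, C4, O5, S8 and C2 back to C3. The one carbon-carbon double bond of that ring lies between C3 and C1. S8 is bonded to O5 and to C2, and it also carries an unlabelled oxygen through a double bond. The drawing gives S8 a defined configuration. The products are the diene `C=C(C)C(=C)c1ccc(C#N)cc1` and sulfur dioxide `O=S=O`, neither of which bears a formal charge.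

C2-S8 breaks, and this parts the sulfur from the methylene carbon C2. C4-O5 breaks, and this parts the ring oxygen from the methylene carbon C4. The drawing shows no new bond between atoms that stood apart in the reactant: the carbon chain C2, C3, C1, C4 stays in one piece, and S8 keeps O5 and the unlabelled oxygen. Everything else that happens in the drawing is a change of bond order. C2-C3 rises to a double bond. C1-C4 rises to a double bond. C3-C1 drops to a single bond. O5-S8 rises to a double bond, and the sulfur then holds two oxygens by double bonds.

Next come the groups at the reacting atoms. C3 carries a methyl group. C1 carries a phenyl ring, and that ring bears a cyano group at the para position. C2 and C4 carry two hydrogens each and no substituent, and they become the two methylene ends of the diene. C1 and C3 become its two inner carbons, each with its group still in place. In the reactant, the oxygen-bearing carbon C4 stands next to the aryl-bearing C1, and the sulfur-bearing carbon C2 stands next to the methyl-bearing C3. At the saddle point the reacting atoms form a ring of six atoms, and the shape there is endo.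

Energies are electronic, at B3LYP-D3(BJ)/def2-SVP in the gas phase, counted from the minimum at the reactant end of the path; how far a bond has come means the share made of its change in Wiberg bond order between the path's two ends. This step's barrier is 16.2 kcal/mol and its reaction energy +5.9 kcal/mol. At the saddle point C2-S8 measures 2.22 Å (bond order 0.45) and C4-O5 measures 1.99 Å (bond order 0.38). On the mean the two breaking bonds have come 54% of their way at the saddle point; the 276 steps of its class computed alike show a median of 55%, eight of ten between 53% and 57%: this step lies at the lower edge of that span, within a point of its end. Up to a reaction energy of +7.3 kcal/mol, their median, these steps make up the less uphill half, with saddle points at a median of 54%; the other half at 56%: in this class the bonds have come less far at the saddle points of the less uphill steps; this step is of the less uphill half. Three classes, computed alike and ordered by their median reaction energies, each with that median and, behind it, the median of how far the bonds have come at its saddle points: a 1,3-dipolar cycloaddition of a nitrile imine to a carbonyl group, 66 steps: -43.4 kcal/mol, 26%; a hetero-Diels-Alder reaction of a diene with a heterodienophile, 617 steps: -15.4 kcal/mol, 43%; this step's class, 276 steps: +7.3 kcal/mol, 55%. Within 2 points of the median of this step's class: there lie eight of ten or more of its steps, and so much a next step of the class has to allow for; less far the less uphill that next step is.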